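`C[C@:7]12[N:10]=[N:5][C@H:2]([N:1]=[N:6]1)[C:4](CO)=[CH:9]2`

The question: which bonds separate the two sides of this step, and what margin belongs to a further step of its class?

A methyl group sits on C7 and a hydrogen on C2 in `C[C@:7]12[N:10]=[N:5][C@H:2]([N:1]=[N:6]1)[C:4](CO)=[CH:9]2`, and a hydroxymethyl group sits on C4, the neighbour of C2; the product side holds `C[c:7]1[n:10][n:5][cH:2][c:4](CO)[cH:9]1` and `[N:1]#[N:6]`.

The step drawn here, read from left to right, is a retro-Diels-Alder loss of dinitrogen from the bicyclic adduct of an azine and an alkyne.

The adduct is a bicycle with C7 and C2 as its bridgeheads, joined by three bridges of two atoms each: N6 and N1, N10 and N5, C9 and C4. Each bridge carries one drawn double bond, and C9 bears a hydrogen. On the product side stands a pyridazine, a six-membered ring of C7, N10, N5, C2, C4 and C9 with its two nitrogens adjacent, and beside it dinitrogen, made of N1 and N6. C7-N6 breaks and N1-C2 breaks. No pair of atoms unbonded in the adduct is bonded on the product side. N6-N1, drawn double in the adduct, is drawn triple in dinitrogen. C7-N10, C7-C9, C2-N5 and C2-C4, drawn single in the adduct, gain double-bond character in the ring of the pyridazine.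

Reaction energies are differences between the separate, relaxed molecules of the two sides; the geometries come from B3LYP-D3(BJ)/def2-SVP and stay the same at both levels; the energies are electronic, in the gas phase. At B3LYP/def2-SVP this step's reaction energy is -63.9 kcal/mol; at B3LYP-D3(BJ)/def2-SVP it is -58.8 kcal/mol: a shift of +5.1 kcal/mol. Over 54 counted steps of this class, the median shift is +5.2 kcal/mol and eight of ten fall between +5.0 kcal/mol and +5.4 kcal/mol; this step is among those counted and lies inside that span. For a further step of this class, the estimate of the reaction energy at B3LYP-D3(BJ)/def2-SVP is the value at B3LYP/def2-SVP plus 5.2 kcal/mol, give or take 0.2 kcal/mol, that span's farthest reach from its median; the margin tells how well the one level can stand in for the other in this class, not how accurate either is. For this step the rule yields -63.9 kcal/mol plus 5.2 kcal/mol, that is -58.7 kcal/mol, where B3LYP-D3(BJ)/def2-SVP gives -58.8 kcal/mol; the difference, 0.1 kcal/mol, is inside the margin; without the median shift the two values lie 5.1 kcal/mol apart.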